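I begin with the drawing: `C[C:6]1=[N+:3]([O-:5])CCC1.CC(=O)[C:8](C)=[CH2:9]>>CC(=O)[C@@:8]1(C)[O:5][N:3]2CCC[C@@:6]2(C)[CH2:9]1`. C6 sits in a ring with N3 and three methylene carbons, and it carries a methyl group. N3 is its neighbour in that ring. N3 bears the positive charge and holds O5, which bears the negative charge. On the other partner, C9 is a plain methylene end. C8 is joined to it by the double bond, and C8 carries a methyl group and an acetyl group.

The step drawn here, read from left to right, is a 1,3-dipolar cycloaddition of a nitrone to an alkene.

I read the right-hand side of the drawing next. C6-C9 forms. O5-C8 forms. Those are the two new bonds. C6-N3 drops to a single bond, and C9-C8 drops to a single bond. The new ring runs through C6, N3, O5, C8 and C9, with C9 lying between C6 and C8. The methyl group stays on C6. The acetyl group and the methyl group stay on C8. O5 stays on N3. In the drawn product, N3 and O5 carry no formal charge, and C6 and C8 each have four neighbours that are not hydrogen.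

That settles the drawing. I now fix what my energies and bond orders mean. Unless something else is named, an energy here is an electronic energy at B3LYP-D3(BJ)/def2-SVP in the gas phase and a barrier is counted from the complex of the two partners. The bond orders are of Wiberg's kind, in the IAO basis.

I take C6-C9 and O5-C8 as my two gauges and read them at the opening point. At 3% of the stretch of the path in which the bonds change, the electronic energy at B3LYP-D3(BJ)/def2-SVP in the gas phase is 4.2 kcal/mol above the complex of the two partners, with C6-C9 at 2.64 Å (bond order 0.07), O5-C8 at 2.62 Å (0.05).

Where does the transition state lie? The transition state lies at 44% of the stretch of the path in which the bonds change. The calculation finds a 13.4 kcal/mol barrier at B3LYP-D3(BJ)/def2-SVP in the gas phase, in electronic energy, above the complex of the two partners. Beside it stands a 17.7 kcal/mol barrier at ωB97M-V/def2-TZVP//B3LYP-D3(BJ)/def2-SVP in the gas phase, in electronic energy, above the complex of the two partners. In shape the transition state is endo, with the acetyl carbonyl group s-cis to the reacting C9-C8 double bond.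

Which of my two gauges has come further at that saddle point? At the transition state, O5-C8 is less advanced than C6-C9. And how far have the bond changes come there on average? Judged by how far the bond changes have come at the transition state, 39% on average (under 40% early, over 60% late), the transition state is early; the per cent of the stretch says where it lies on the way, which is another measure.

Do C6-C9 and O5-C8 change together or one after the other? Along the path C6-C9 changes before O5-C8. Along the path the bonds change in one stage. Where along the stretch does each of them reach the midpoint of its change? C6-C9 has made half of its change by 43% of the stretch of the path in which the bonds change, and O5-C8 has made half of its change by 68% of that stretch.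

Then I look at C6-C9 and O5-C8 once more. At 50% of the stretch of the path in which the bonds change, the electronic energy at B3LYP-D3(BJ)/def2-SVP in the gas phase is 12.8 kcal/mol above the complex of the two partners, with C6-C9 at 1.90 Å (bond order 0.60), O5-C8 at 2.23 Å (0.29).

The point at 50% of that stretch is not the path's end: its energy stands 24.4 kcal/mol above the minimum at the product end of the path. The whole path carries a reaction energy of -11.6 kcal/mol at B3LYP-D3(BJ)/def2-SVP in the gas phase, in electronic energy, between the minima at the two ends of the path.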